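`CC(C)/[CH:8]=[S+:7]/[O-:1].COC(=O)OC[C:3]#[CH:2]`

The ring of atoms in which the bonds change has five members, O1, S7, C8, C2 and C3, in the reaction `CC(C)/[CH:8]=[S+:7]/[O-:1].COC(=O)OC[C:3]#[CH:2]>>COC(=O)OC[C:3]1=[CH:2][C@H:8](C(C)C)[S:7][O:1]1`. One partner supplies a chain of three of these atoms. C8 carries a hydrogen and an isopropyl group and is doubly bonded to S7; S7 has a formal positive charge and is singly bonded to O1, which has a formal negative charge. The other partner is an alkyne with its triple bond between C2 and C3. C2 is the terminal carbon and carries a hydrogen. C3 carries a methylene group, whose oxygen belongs to a methyl carbonate group. At one end of the chain the new bond C8-C2 forms, joining the isopropyl-bearing carbon to the terminal alkyne carbon. At the other end the new bond O1-C3 forms, joining the negatively charged oxygen to the substituted alkyne carbon. In the same step C8-S7 drops to a single bond and C2-C3 drops to a double bond. As drawn, no bond breaks. The new ring holds S7 as a neutral sulfur joined to C8 and O1, and C8 is now a saturated stereocentre.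

This reaction's class has a card (the numbers of one class's reactions, counted together), which rests on 35 reactions of our own computing; each is, as drawn, a 1,3-dipolar cycloaddition of a sulfine (a thiocarbonyl oxide) to an alkyne; without exception they pair a thiocarbonyl S-oxide with a terminal alkyne; of each the card counts the path that bonds the substituted carbon of the alkyne to the oxygen end of the dipole. A barrier counts from the separated molecules; all energies are electronic, at ωB97M-V/def2-TZVP//B3LYP-D3(BJ)/def2-SVP in the gas phase. The card's median barrier is 20.0 kcal/mol, and eight of ten of its barriers lie between 18.5 kcal/mol and 23.1 kcal/mol. The card's test on itself: each member is left out in turn and given the median of the others; the mean absolute error is 1.4 kcal/mol, and 66% of the estimates lie within two kcal/mol. This reaction's own estimate, made without it, is 20.0 kcal/mol. This reaction's calculated barrier is 18.2 kcal/mol. That lies under the lower end of the span of the card's middle eight tenths. At 1.8 kcal/mol too high, the estimate's miss is larger than the card's mean error of 1.4 kcal/mol. At the saddle point, C8-C2 spans 2.11 Å to 2.25 Å over the card's middle eight tenths, is estimated at 2.15 Å and calculated at 2.13 Å; O1-C3 spans 2.08 Å to 2.35 Å over the card's middle eight tenths, is estimated at 2.25 Å and calculated at 2.27 Å.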